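I start with what is bolted onto the atoms that react, as drawn: `FC(F)[C:5]#[N+:9][S-:3].C[C:4](C)=[N:1]C(F)(F)F>>C[C:4]1(C)[C:5](C(F)F)=[N:9][S:3][N:1]1C(F)(F)F`. In `FC(F)[C:5]#[N+:9][S-:3]`, C5 carries a difluoromethyl group and is tied by a triple bond to N9, which bears the formal plus charge. N9 is joined to S3, which bears the formal minus charge and has nothing else on it. In `C[C:4](C)=[N:1]C(F)(F)F`, C4 carries two methyl groups and is double-bonded to N1, and N1 carries a trifluoromethyl group. Each molecule thus has a fluorinated carbon right beside a reacting atom: on C5 in one and on N1 in the other.

Reading across the arrow, C5-C4 and S3-N1 are the two new bonds. C4-N1 drops to a single bond, and C5-N9 is drawn triple on the left and double on the right. The product is a five-membered ring of C4, C5, N9, S3 and N1. As drawn, from left to right, this step is a 1,3-dipolar cycloaddition of a nitrile sulfide to an imine. This way round is computed here as a rival to the other one; whether partners of these two kinds take it in an experiment is not said here.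

The saddle point and the minima on both sides were optimised at B3LYP-D3(BJ)/def2-SVP in gas phase. Two further levels are single points on those same structures. What does the barrier to closing this ring come to at each level, and how far apart do the numbers lie? How do the reaction energies read across the same levels? From here on, energies are given in electronic energy at B3LYP-D3(BJ)/def2-SVP in the gas phase, unless something else is named, and a barrier is counted from the separated molecules.

Begin with what each change of level does. In the calculation, in electronic energy in the gas phase, the change from B3LYP-D3(BJ)/def2-SVP to PBE0-D3(BJ)/def2-TZVP//B3LYP-D3(BJ)/def2-SVP raises the barrier, counted from the separated molecules, by 4.5 kcal/mol. With the same structures, in electronic energy in the gas phase, the change from B3LYP-D3(BJ)/def2-SVP to ωB97X-D/def2-TZVP//B3LYP-D3(BJ)/def2-SVP raises the barrier, counted from the separated molecules, by 9.8 kcal/mol. For the barriers themselves, keeping the structures of the saddle point and of the minima on both sides as B3LYP-D3(BJ)/def2-SVP gave them, the barrier in electronic energy above the separated molecules in the gas phase is 6.9 kcal/mol at B3LYP-D3(BJ)/def2-SVP, 11.4 kcal/mol at PBE0-D3(BJ)/def2-TZVP and 16.7 kcal/mol at ωB97X-D/def2-TZVP.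

Now the other end of the path, the ring against the two starting molecules. The calculation has a reaction energy in electronic energy between the separate, relaxed molecules of the two sides at B3LYP-D3(BJ)/def2-SVP in the gas phase that comes to -33.4 kcal/mol. Next comes a reaction energy in electronic energy between the separate, relaxed molecules of the two sides at PBE0-D3(BJ)/def2-TZVP//B3LYP-D3(BJ)/def2-SVP in the gas phase that comes to -37.8 kcal/mol. Last comes a reaction energy in electronic energy between the separate, relaxed molecules of the two sides at ωB97X-D/def2-TZVP//B3LYP-D3(BJ)/def2-SVP in the gas phase that comes to -35.3 kcal/mol.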